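In the diene `[CH2:4]=[CH:6]/[CH:7]=[CH:8]/Br` the bromine sits on C8, one terminus of the four-carbon chain, while the other terminus, C4, is an unsubstituted methylene end. In the alkene `[CH2:1]=[CH:3]C(=O)OCC#N` the ester group, which carries a cyanomethyl residue on its oxygen, stands on C3, and C1 is a plain methylene end. The labelled reaction is `Br/[CH:8]=[CH:7]/[CH:6]=[CH2:4].N#CCOC(=O)[CH:3]=[CH2:1]>>N#CCOC(=O)[C@@H:3]1[CH2:4][CH:6]=[CH:7][C@@H:8](Br)[CH2:1]1`. Two bonds form, C4-C3 and C8-C1, so a six-membered carbocycle closes. In the drawn product C6-C7 rises to a double bond, whereas C4-C6, C7-C8 and C3-C1 each drop to a single bond. At the transition state the reacting atoms form a ring of six atoms, the diene is s-cis and the approach is exo. How high is this saddle point, and how does the answer depend on what is meant by the barrier? For what comes next, the level is ωB97M-V/def2-TZVP//B3LYP-D3(BJ)/def2-SVP in the gas phase and the energies are given in electronic energy, unless something else is named; a barrier is counted from the separated molecules. On that footing the calculation finds a 16.0 kcal/mol barrier in electronic energy above the separated molecules at ωB97M-V/def2-TZVP//B3LYP-D3(BJ)/def2-SVP in the gas phase. What does each kind of energy make of it? With vibrations included at their zero point, the step has a 17.9 kcal/mol barrier in electronic energy with zero-point energy above the separated molecules at ωB97M-V/def2-TZVP//B3LYP-D3(BJ)/def2-SVP in the gas phase. The thermal terms lead to a 17.0 kcal/mol barrier in enthalpy above the separated molecules at ωB97M-V/def2-TZVP//B3LYP-D3(BJ)/def2-SVP in the gas phase. The next kind of energy yields a 31.3 kcal/mol barrier in free energy (harmonic, 1 atm) above the separated molecules at ωB97M-V/def2-TZVP//B3LYP-D3(BJ)/def2-SVP in the gas phase. As a shift, going from electronic energy to free energy (harmonic, 1 atm) at B3LYP-D3(BJ)/def2-SVP in the gas phase raises the barrier, counted from the separated molecules, by 15.3 kcal/mol. Another handling of the soft vibrations gives a 32.2 kcal/mol barrier in free energy (low modes after Grimme, 1 atm) above the separated molecules at ωB97M-V/def2-TZVP//B3LYP-D3(BJ)/def2-SVP in the gas phase. The standard state of a free energy for dissolved species is a fixed reference concentration for every solute, in place of the fixed reference pressure used for a gas. At that concentration the same saddle point shows a 29.4 kcal/mol barrier in free energy (harmonic, 1 M) above the separated molecules at ωB97M-V/def2-TZVP//B3LYP-D3(BJ)/def2-SVP in the gas phase, and with the other handling of the soft vibrations a 30.3 kcal/mol barrier in free energy (low modes after Grimme, 1 M) above the separated molecules at ωB97M-V/def2-TZVP//B3LYP-D3(BJ)/def2-SVP in the gas phase. What do other levels return on the same geometries? Side by side, the barrier in electronic energy above the separated molecules in the gas phase, always with the saddle point and the minima on both sides as optimised at B3LYP-D3(BJ)/def2-SVP, comes to 9.5 kcal/mol at B3LYP-D3(BJ)/def2-SVP, 19.4 kcal/mol at B3LYP/6-31G(d), 13.1 kcal/mol at B3LYP-D3(BJ)/def2-TZVP, 7.8 kcal/mol at PBE0-D3(BJ)/def2-SVP and 16.0 kcal/mol at ωB97M-V/def2-TZVP. Against the level of the geometry, going from B3LYP-D3(BJ)/def2-SVP to B3LYP/6-31G(d)//B3LYP-D3(BJ)/def2-SVP, in electronic energy in the gas phase, raises the barrier, counted from the separated molecules, by 9.9 kcal/mol. Likewise, going from B3LYP-D3(BJ)/def2-SVP to B3LYP-D3(BJ)/def2-TZVP//B3LYP-D3(BJ)/def2-SVP, in electronic energy in the gas phase, raises the barrier, counted from the separated molecules, by 3.6 kcal/mol, and going from B3LYP-D3(BJ)/def2-SVP to PBE0-D3(BJ)/def2-SVP//B3LYP-D3(BJ)/def2-SVP, in electronic energy in the gas phase, lowers the barrier, counted from the separated molecules, by 1.7 kcal/mol. The media remain. For acetonitrile, going from the gas phase to a conductor-like polarizable continuum model of acetonitrile at B3LYP-D3(BJ)/def2-SVP, in electronic energy, raises the barrier, counted from the separated molecules, by 1.3 kcal/mol, and going from the gas phase to the SMD (solvation model based on density) continuum model of acetonitrile at B3LYP-D3(BJ)/def2-SVP, in electronic energy, moves the barrier, counted from the separated molecules, by 0.6 kcal/mol, which counts as about the same. For toluene, going from the gas phase to a conductor-like polarizable continuum model of toluene at B3LYP-D3(BJ)/def2-SVP, in electronic energy, moves the barrier, counted from the separated molecules, by 0.7 kcal/mol, which counts as about the same, and going from the gas phase to the SMD (solvation model based on density) continuum model of toluene at B3LYP-D3(BJ)/def2-SVP, in electronic energy, moves the barrier, counted from the separated molecules, by 0.4 kcal/mol, which counts as about the same.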